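`O=[N+]([O-])c1cccc([C:2](=[O:6])[SiH3:1])c1>>O=[N+]([O-])c1cccc([C:2][O:6][SiH3:1])c1`

`c1coc([C:2](=[O:6])[SiH3:1])n1>>c1coc([C:2][O:6][SiH3:1])n1`

Read from left to right, both reactions drawn here are of one class: each is a 1,2-shift of silicon from carbon to oxygen in an acylsilane.

One group separates the two structures: the ring on C2, a 3-nitrophenyl ring in the 3-nitrophenyl member and an oxazol-2-yl ring in the oxazol-2-yl member. That ring is bonded directly to C2, an atom whose bond to Si1 breaks in the reaction. The rest of the starting molecule is common to both: C2 is double-bonded to O6 and singly bonded to Si1, and Si1 carries three hydrogens. In the 3-nitrophenyl member the ring is a six-membered carbon ring, and its nitro group stands meta to the ring carbon that holds C2, away from the reacting atoms. In the oxazol-2-yl member the ring has five atoms, and the ring carbon bonded to C2 stands between the ring oxygen and the ring nitrogen. In both members the Si1-O6 bond forms and the Si1-C2 bond breaks, so the silyl group ends up on oxygen. C2-O6 drops to a single bond. Each product is a siloxycarbene: C2 has the ring and O6 as its two neighbours, and O6 links C2 to Si1.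

One set of geometries, from B3LYP-D3(BJ)/def2-SVP, serves both levels; every barrier below is an electronic energy in the gas phase; either member's barrier starts from the reactant at its lowest located minimum; two barriers that lie 1.0 kcal/mol or less apart count as too close to call.

At B3LYP-D3(BJ)/def2-SVP, the 3-nitrophenyl member has a barrier of 36.3 kcal/mol and the oxazol-2-yl member one of 39.4 kcal/mol: the two lie 3.1 kcal/mol apart, and the 3-nitrophenyl member has the lower barrier.

At ωB97M-V/def2-TZVP the calculation gives 29.4 kcal/mol for the 3-nitrophenyl member and 33.5 kcal/mol for the oxazol-2-yl member; between the two lies a gap of 4.1 kcal/mol, the 3-nitrophenyl member being the lower.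

The barriers move by -6.9 kcal/mol for the 3-nitrophenyl member and by -5.9 kcal/mol for the oxazol-2-yl member between B3LYP-D3(BJ)/def2-SVP and ωB97M-V/def2-TZVP: the gap (the oxazol-2-yl member's barrier less the 3-nitrophenyl member's) goes from +3.1 kcal/mol to +4.1 kcal/mol and so moves by 1.0 kcal/mol.

For the 98 pairs counted in this class, which 80 reactions make up, barriers move by 6.8 kcal/mol in the median, gaps by 0.5 kcal/mol, each taken without its sign; in eight of ten pairs the gap moves by 1.0 kcal/mol at most; where the gap is called at B3LYP-D3(BJ)/def2-SVP, in 60 pairs, the order holds at ωB97M-V/def2-TZVP in 54, turns in none and is too close to call in 6; this pair is one of those counted.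

With a further pair of the class in view, take the gap at B3LYP-D3(BJ)/def2-SVP as the estimate of the gap at ωB97M-V/def2-TZVP, usually to within 1.0 kcal/mol; a single barrier is another matter: its median move, 6.8 kcal/mol, is at least twice the gap's, 0.5 kcal/mol; the 1.0 kcal/mol comes from the spread of the gaps' moves and says nothing of the error of either level.

Here the gap moves by 1.0 kcal/mol, which is within the allowance of 1.0 kcal/mol; the 3-nitrophenyl member has the lower barrier at B3LYP-D3(BJ)/def2-SVP and at ωB97M-V/def2-TZVP alike: the order holds.

How often such an estimate holds was counted on some computed cases of the class; for further cases it may hold less often.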